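`CCC/[C:1](C)=[S+:4]/[O-:7].FC(F)(F)[C:6]#[CH:9]`

What else changes from member to member, along with the barrier, when the one thing exchanged is the group on C6 of the alkyne?

What do the four reactions share? The trifluoromethyl member can stand for them all as drawn: `CCC/[C:1](C)=[S+:4]/[O-:7].FC(F)(F)[C:6]#[CH:9]>>CCC[C@@:1]1(C)[S:4][O:7][CH:9]=[C:6]1C(F)(F)F`. One partner is the same throughout, `CCC/[C:1](C)=[S+:4]/[O-:7]`. Its C1 carries a methyl group and a propyl chain and is doubly bonded to S4, S4 bears a formal positive charge, and O7, bonded to S4, bears a formal negative charge. The other partner is a terminal alkyne, here `FC(F)(F)[C:6]#[CH:9]`, with C6 and C9 joined by a triple bond and a hydrogen on C9. Two bonds form, C1-C6 and O7-C9. C1-S4 drops to a single bond, C6-C9 is a double bond in the product, and the formal charges are gone. Read around the product ring, the atoms run C1, S4, O7, C9, C6 and back to C1. At the transition state of every member, the reacting atoms form a ring of five atoms.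

Where do the members differ? The difference lies in the group on C6 alone. C6 is one of the two atoms of the triple bond, and it takes up the new bond to C1, so the group sits directly on a reacting atom. C9, which takes up the new bond to O7, keeps its hydrogen in all four. Beside the alkyne already drawn stand `[CH:9]#[C:6]CC#N` for the cyanomethyl member, `[CH:9]#[C:6]C(F)F` for the difluoromethyl member and `[CH:9]#[C:6]C` for the methyl member. In each of them, the atom bonded to C6 is a carbon with single bonds alone. The trifluoromethyl and difluoromethyl members form one group as drawn: that carbon bears fluorine, three atoms of it in the former and two in the latter. In the cyanomethyl member it bears a cyano group and two hydrogens, and in the methyl member three hydrogens. The group stays on C6 in the product, next to the ring double bond, as in `CCC[C@@]1(C)SOC=C1C`.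

The drawings leave several things open: how high each barrier stands, whether the energy of the reaction changes along with it, and how far apart C1 and C6 stand at the transition state.

How high are the barriers, then? Energies are given in electronic energy at ωB97M-V/def2-TZVP//B3LYP-D3(BJ)/def2-SVP in the gas phase and a barrier is counted from the separated molecules, unless something else is named. In the calculation, in rising order of the barrier in electronic energy above the separated molecules at ωB97M-V/def2-TZVP//B3LYP-D3(BJ)/def2-SVP in the gas phase: the trifluoromethyl member, 19.5 kcal/mol; the difluoromethyl member, 21.5 kcal/mol; the cyanomethyl member, 24.5 kcal/mol; the methyl member, 27.8 kcal/mol. Those values cover a range of 8.3 kcal/mol between the lowest and the highest value of the barrier in electronic energy above the separated molecules at ωB97M-V/def2-TZVP//B3LYP-D3(BJ)/def2-SVP in the gas phase in the series.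

Does the energy of the whole reaction change from member to member as well? For the four rings, in rising order of the reaction energy in electronic energy between the separate, relaxed molecules of the two sides at ωB97M-V/def2-TZVP//B3LYP-D3(BJ)/def2-SVP in the gas phase: the trifluoromethyl member, -56.1 kcal/mol; the difluoromethyl member, -53.3 kcal/mol; the cyanomethyl member, -49.8 kcal/mol; the methyl member, -45.9 kcal/mol.

Does the reaction energy go along with the barrier here?

Among the four members, the reaction energy between the separate, relaxed molecules of the two sides rises with the barrier in electronic energy above the separated molecules at ωB97M-V/def2-TZVP//B3LYP-D3(BJ)/def2-SVP in the gas phase.

Next comes a length, the distance C1-C6 at the transition state, with the varied group attached to C6. In the optimised structures, in rising order of the length of C1-C6 at the transition state: the methyl member, 2.30 Å; the cyanomethyl member, 2.34 Å; the difluoromethyl member, 2.40 Å, and the trifluoromethyl member, 2.40 Å, about the same.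

Does that distance go along with the barrier here?

Among the four members, in every pair that differs in both, the lower barrier in electronic energy above the separated molecules at ωB97M-V/def2-TZVP//B3LYP-D3(BJ)/def2-SVP in the gas phase goes with the longer C1-C6 distance at the transition state; in one further pair the barrier differs though that distance does not.

Next come the two new bonds themselves. Bond orders are Wiberg bond orders in the IAO basis, at B3LYP-D3(BJ)/def2-SVP. How far have C1-C6 and O7-C9 come at the transition state? The transition state is early in all four members.

How does each member share the change between the two bonds? Start with the two groups that bear fluorine. C1-C6 has covered 27% of the way to its product bond order at the transition state of the trifluoromethyl member, and O7-C9 has covered 33% of the way to its product bond order. C1-C6 has covered 27% of the way to its product bond order at the transition state of the difluoromethyl member, and O7-C9 has covered 34% of the way to its product bond order.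

The other two members come next. At the transition state of the methyl member, C1-C6 and O7-C9 are about equally far along, and the two forming bonds have made 32% of their change in bond order on average at the transition state of the methyl member. At the transition state of the cyanomethyl member, O7-C9 and C1-C6 are about equally far along, and the two forming bonds have made 31% of their change in bond order on average at the transition state of the cyanomethyl member.

How evenly do the two forming bonds change, member by member? In rising order of the synchronicity at the transition state: the difluoromethyl member, 0.90, and the trifluoromethyl member, 0.90, about the same; the methyl member, 0.97, and the cyanomethyl member, 0.99, about the same.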